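Student: In this rearrangement two ring bonds have to go; how do I follow them along the path, and where does the top of the climb lie?

Start at the reactant end, where every bond is still as drawn. The reactant is `C[C:2]12[NH+:1]=[C-:8][CH:3]1[CH:4]2N`. Read the connections off it slowly. C2 carries a methyl group and is bonded to N1, C3 and C4. C3 is bonded to C2, C4 and C8. C4 carries the amino group and is bonded to C2 and C3. So C2, C3 and C4 make a three-membered ring. N1, C2, C3 and C8 make a four-membered ring, and the two rings share the C2-C3 edge. N1 bears the formal positive charge and C8 the formal negative one.

Now the product, `C/[C:2]([NH:1][C:8]#[CH:3])=[CH:4]/N`. It is an open chain. C3 has kept only C8 among its carbon neighbours, and the two are drawn with a triple bond. C2 is still attached to N1 and to C4. Comparing the two drawings, C2-C3 breaks and C4-C3 breaks. C2-C4 rises to a double bond. N1-C8 drops to a single bond. C3 is thus cut out of the small ring and leaves as the end of an alkyne.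

That leaves open questions. Do the two carbon-carbon bonds at C3 go at once or in turn? Where on the path is the transition state? How high is it?

Two conventions are needed for what comes next. On the energies, what follows is electronic energy at B3LYP-D3(BJ)/def2-SVP in the gas phase wherever nothing else is named, with each barrier counted from the minimum at the reactant end of the path. On the bonds, the bond orders are of Wiberg's kind, in the IAO basis.

Take the sequence as the opening matter, where along the path C4-C3 changes before C2-C3. On the form of the path, the path runs in two stages through a single transition state, with no minimum between them.

With that in mind, walk along the path and keep your eye on C3 and its two ring partners, C2 and C4. Look at a point on the upper part of the climb: 74% into the stretch of the path in which the bonds change, the electronic energy at B3LYP-D3(BJ)/def2-SVP in the gas phase stands at 17.8 kcal/mol above the minimum at the reactant end of the path; C2-C3 is 1.83 Å long (bond order 0.59), C4-C3 is 2.53 Å long (0.11).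

Where is the top from here? In the calculation the transition state comes at 80% of the stretch of the path in which the bonds change. The height of the saddle point comes out as an 18.5 kcal/mol barrier in electronic energy above the minimum at the reactant end of the path at B3LYP-D3(BJ)/def2-SVP in the gas phase. A single-point energy on the same geometry yields a 25.9 kcal/mol barrier in electronic energy above the minimum at the reactant end of the path at ωB97M-V/def2-TZVP//B3LYP-D3(BJ)/def2-SVP in the gas phase.

What remains is the far side of the saddle point. There the thing to watch is what is left between C3 and the two carbons it is parting from, close to the product end of the stretch: 97% into the stretch of the path in which the bonds change, the electronic energy at B3LYP-D3(BJ)/def2-SVP in the gas phase stands at 12.1 kcal/mol above the minimum at the reactant end of the path; C2-C3 is 2.20 Å long (bond order 0.19), C4-C3 is 2.76 Å long (0.02).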